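`C=CC[N:5]=[N+:4]=[N-:8].FC[C:6]#[CH:2]>>C=CC[n:5]1[n:4][n:8][cH:2][c:6]1CF`

`C=C[N:5]=[N+:4]=[N-:8].FC[C:6]#[CH:2]>>C=C[n:5]1[n:4][n:8][cH:2][c:6]1CF`

Read from left to right, both reactions drawn here are of one class: each is a 1,3-dipolar cycloaddition of an azide to an alkyne.

The single change between the two structures is the group on N5: the allyl member carries an allyl group there, the vinyl member a vinyl group. Everything else is the same in both. The azide is a chain of three nitrogens, N5, N4 and N8, with a formal plus charge on the central N4 and a formal minus charge on the terminal N8. The partner is a terminal alkyne: C2 carries a hydrogen, and C6 carries a fluoromethyl group. In both reactions two new bonds form, N5-C6 and N8-C2, and the drawing shows no bond breaking outright. The C6-C2 triple bond and the two nitrogen-nitrogen bonds of the azide end up as bonds of the new ring. The changed group sits directly on N5, an atom of a forming bond. In the allyl member a methylene carbon stands between N5 and the carbon-carbon double bond; in the vinyl member one carbon of that double bond is bonded straight to N5. That double bond stays as drawn in both products. Each product is a triazole, a ring of five atoms: N5, N4, N8, C2 and C6. Its N5 bears the allyl or vinyl group, and the neighbouring C6 bears the fluoromethyl group.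

The level B3LYP-D3(BJ)/def2-SVP and the gas phase hold for every barrier here; which barrier is the lower is said only for gaps over 1.0 kcal/mol; either member's barrier starts from the separated molecules; the geometries come from B3LYP-D3(BJ)/def2-SVP for both kinds of energy, the harmonic frequencies from the same level; the zero-point-corrected energy is the electronic energy plus the zero-point energy of the harmonic vibrations.

In electronic energy the calculation gives 11.1 kcal/mol for the allyl member and 12.7 kcal/mol for the vinyl member: the two lie 1.6 kcal/mol apart, and the allyl member has the lower barrier.

The allyl member comes to a barrier of 12.0 kcal/mol in the zero-point-corrected energy, the vinyl member to one of 13.4 kcal/mol; between the two lies a gap of 1.4 kcal/mol, the allyl member being the lower.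

Going from electronic energy to the zero-point-corrected energy, the barrier of the allyl member moves by +0.9 kcal/mol, that of the vinyl member by +0.7 kcal/mol; the gap between the two, counted as the vinyl member's barrier less the allyl member's, changes from +1.6 kcal/mol to +1.4 kcal/mol, by 0.2 kcal/mol.

For the 420 pairs counted in this class, which 327 reactions make up, by size, the median move is 0.7 kcal/mol for a barrier and 0.1 kcal/mol for a gap, and eight gaps of ten move by 0.2 kcal/mol or less; where the gap is called in electronic energy, in 226 pairs, the order holds in the zero-point-corrected energy in 208, turns in none and is too close to call in 18; the count holds this pair too.

Turning to a further pair of the class, carry the gap over from electronic energy to the zero-point-corrected energy unchanged and allow 0.2 kcal/mol, which covers eight cases of ten; against a gap's 0.1 kcal/mol, a barrier's own median move is 0.7 kcal/mol: twice as much or more; these numbers leave aside how near the harmonic treatment comes to the truth.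

This pair's gap moves by 0.2 kcal/mol, within the 0.2 kcal/mol that eight of ten keep; the pair's order holds: the allyl member has the lower barrier in electronic energy and in the zero-point-corrected energy.

How often such an estimate holds was counted on some computed cases of the class; for further cases it may hold less often.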